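`C/[N+:6]([CH2-:10])=[CH:2]/[C:9](C)=O.C/[CH:4]=[CH:5]/[N+](=O)[O-]`

How many ways can these two molecules close a five-membered ring, and what separates those ways?

Two carbon-carbon bonds have to be made and none has to be broken: C2 and C10 of `C/[N+:6]([CH2-:10])=[CH:2]/[C:9](C)=O` each take one end of the C4-C5 double bond of `C/[CH:4]=[CH:5]/[N+](=O)[O-]`. C4-C5 drops to a single bond, and so does N6-C2. In the dipole, N6 stands between C10, a methylene end, and C2, which carries the acetyl group through C9. On the alkene, C4 carries the methyl group and C5 the nitro group. Each carbon end of the dipole can meet either alkene carbon, so the atoms pair in two ways.

In one pairing C2 meets C5 and C10 meets C4, and the nitro group lands on the ring carbon next to the one bearing the acetyl group. In the other C2 meets C4 and C10 meets C5, and the nitro group lands next to the methylene carbon. Each pairing can also go by two names, endo and exo. Endo means that the nitro group points to the side of the dipole's middle atom, exo that it points away from it.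

Path 3 makes C2-C5 and C10-C4, is endo and gives `C[C:9](=O)[C@H:2]1[C@H:5]([N+](=O)[O-])[C@@H:4](C)[CH2:10][N:6]1C`. Path 2 makes C2-C4 and C10-C5, is exo and gives `CC(=O)[C@@H]1[C@@H](C)[C@H]([N+](=O)[O-])CN1C`. Path 1 makes the same two bonds as path 2, is endo and gives `CC(=O)[C@H]1[C@@H](C)[C@H]([N+](=O)[O-])CN1C`. Path 4 makes the same two bonds as path 3, is exo and gives `CC(=O)[C@H]1[C@@H]([N+](=O)[O-])[C@H](C)CN1C`.

Two questions are open. Which of the four has the lowest barrier? And at each transition state, how far have the two new bonds come, and how evenly?

Now follow each path to its transition state. How far a bond has come is counted in bond order, and the bond orders are of Wiberg's kind, in the IAO basis, at B3LYP-D3(BJ)/def2-SVP. Begin with the endo structure of the pairing of C2 with C5. C10-C4 at the transition state of path 3, 2.22 Å, is shorter than C2-C5, 2.64 Å, and the two forming bonds have made 23% of their change in bond order on average at the transition state of path 3. Next comes the exo structure of the other pairing. C10-C5 at the transition state of path 2, 2.43 Å, is longer than C2-C4, 2.34 Å, and the two forming bonds have made 28% of their change in bond order on average at the transition state of path 2. The endo structure of that pairing is the next to look at. C2-C4 at the transition state of path 1, 2.30 Å, and C10-C5, 2.31 Å, are about the same, and the two forming bonds have made 31% of their change in bond order on average at the transition state of path 1. Then comes the exo structure of the pairing we began with. C2-C5 at the transition state of path 4, 2.72 Å, is longer than C10-C4, 2.22 Å, and the two forming bonds have made 25% of their change in bond order on average at the transition state of path 4.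

How high do these four transition states stand? Unless something else is named, barriers are counted from the separated molecules and given in electronic energy, in the gas phase, at ωB97M-V/def2-TZVP//B3LYP-D3(BJ)/def2-SVP. In the calculation, in rising order of the barrier in electronic energy above the separated molecules at ωB97M-V/def2-TZVP//B3LYP-D3(BJ)/def2-SVP in the gas phase: path 3, -2.9 kcal/mol; path 1, -1.7 kcal/mol; path 2, 2.9 kcal/mol, and path 4, 3.0 kcal/mol, about the same. Between the two endo paths, the barrier in electronic energy above the separated molecules at ωB97M-V/def2-TZVP//B3LYP-D3(BJ)/def2-SVP in the gas phase of path 3 lies 1.2 kcal/mol below that of path 1. Path 3 is favoured over path 1, of the paths computed.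

Now the second question: how evenly have the two new bonds come? Set side by side, in rising order of the synchronicity at the transition state: path 3, 0.55; path 4, 0.61; path 1, 0.88, and path 2, 0.88, about the same. Within the pairing of C2 with C5, at the transition state of path 3, C2-C5 is less advanced than C10-C4, and C10-C4 is further along than C2-C5 at the transition state of path 4. And where on the path do these saddle points stand? The transition state is early in all four paths.

Finally, for the four ring products drawn above, in rising order of the reaction energy in electronic energy between the separate, relaxed molecules of the two sides at ωB97M-V/def2-TZVP//B3LYP-D3(BJ)/def2-SVP in the gas phase: path 2, -57.8 kcal/mol; path 3, -56.4 kcal/mol, and path 1, -56.0 kcal/mol, and path 4, -55.7 kcal/mol, about the same.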